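Question: for the rearrangement of `C=[C:7]([NH2:3])C/[N:6]=[C:1](/C)O` to `C=C1CN1C(C)(N)O`, describe how the bonds change along the reaction path, locate the transition state and give the barrier.

Answer. The bonds to be made are C1-N3 and C7-N6, and the bond to be broken is C7-N3. With labels on the reacting atoms the reaction is `C=[C:7](C/[N:6]=[C:1](/C)O)[NH2:3]>>C=[C:7]1C[N:6]1[C:1](C)(O)[NH2:3]`. In the reactant the amino nitrogen N3 sits on the vinylic carbon C7, and C7 is linked through a methylene group to the imine nitrogen N6. N6 is drawn with a double bond to C1, and C1 also carries a methyl group and a hydroxyl group. In the product the amino group stands on C1. N6 is now attached to C7, so N6, C7 and the methylene carbon make up a three-membered ring, while the exocyclic methylene group on C7 is kept. C1-N6 drops to a single bond. The amino group therefore moves from C7 to C1, and N6 takes its place on C7. The reacting atoms C1, N3, C7 and N6 form a ring of four atoms at the transition state.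

Three questions are open. Do the bonds change in one go, or one by one? Where on the path does the transition state lie? How high is the barrier?

Two conventions are needed for what comes next. On the bonds, charges are IAO charges and bond orders are Wiberg bond orders in the IAO basis. On the energies, what follows is electronic energy at B3LYP-D3(BJ)/def2-SVP in the gas phase wherever nothing else is named, with each barrier counted from the minimum at the reactant end of the path.

The place to begin is near the reactant end, with N3 in view: how close has it come to C1, and how is it still held by C7? In the calculation, at 26% of the stretch of the path in which the bonds change the electronic energy at B3LYP-D3(BJ)/def2-SVP in the gas phase is 45.5 kcal/mol above the minimum at the reactant end of the path, with C1-N3 at 1.84 Å (bond order 0.42), C7-N6 at 2.21 Å (0.05), C7-N3 at 1.45 Å (1.00).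

The sequence can now be asked about directly. For the two bonds of the migrating nitrogen, along the path C1-N3 changes before C7-N3. For the two new bonds, along the path C7-N6 lags behind C1-N3. As to the shape of the profile, the path runs in one stage.

What to look at next is C7, the carbon that gives up one nitrogen and accepts another. How long are its two bonds to nitrogen at the top of the profile? As computed, at 67% of the stretch of the path in which the bonds change the electronic energy at B3LYP-D3(BJ)/def2-SVP in the gas phase is 83.1 kcal/mol above the minimum at the reactant end of the path, with C1-N3 at 1.50 Å (bond order 0.90), C7-N6 at 1.83 Å (0.55), C7-N3 at 1.87 Å (0.49). That point is the saddle point itself: the transition state lies at 67% of the stretch of the path in which the bonds change. On its character, judged by how far the bond changes have come, the transition state is late.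

The height of the climb comes out as a barrier of 83.1 kcal/mol in electronic energy above the minimum at the reactant end of the path at B3LYP-D3(BJ)/def2-SVP in the gas phase. A single-point energy on the same geometries yields a barrier of 80.4 kcal/mol in electronic energy above the minimum at the reactant end of the path at ωB97M-V/def2-TZVP//B3LYP-D3(BJ)/def2-SVP in the gas phase.

It remains to look just past the top, again at C7 and its two nitrogen neighbours, with the bond from N3 to C1 as the reference. On the product side of the saddle point, at 74% of the stretch of the path in which the bonds change the electronic energy at B3LYP-D3(BJ)/def2-SVP in the gas phase is 80.2 kcal/mol above the minimum at the reactant end of the path, with C1-N3 at 1.48 Å (bond order 0.94), C7-N6 at 1.75 Å (0.71), C7-N3 at 1.96 Å (0.33).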